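Groups next to the nickel first, as drawn here: `[Ni:2]([Br:5])([CH2:3][CH2:4]c1ccc(NC(=O)Nc2c(Cl)cc(cc2)Cl)cc1Cl)<-[P:1](C(C)C)(C(C)C)C(C)C>>[NiH:2]<-1(<-[P:1](C(C)C)(C(C)C)C(C)C)(<-[CH2:3]=[CH:4]1c1c(cc(cc1)NC(Nc1ccc(Cl)cc1Cl)=O)Cl)[Br:5]`. In the starting complex Ni2 holds triisopropylphosphine and bromide, and its alkyl partner is C3, bonded to C4, which carries H4 and a chlorinated phenyl ring; a urea links that ring to a dichlorophenyl ring. What happens here is the loss of a beta hydrogen from a nickel alkyl to the metal. As drawn, Ni2-H4 forms while C4-H4 breaks; C4 joins Ni2 as part of the bound alkene. The urea and its rings appear unchanged on both sides of the drawing. The drawing leaves it out, but at the start H4 and C4 are already held by Ni2, an agostic contact. OrbMol v2 (a neural network potential) supplied both energies and geometries. At the start C3 stands across Ni2 from P1, at the end the former H4 from Br5, and no rearranged form was computed.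

The forecaster had the structures, the type of step, the method and a remark on the start, and no number. The forecaster took much of the cost of bringing the C4-H4 bond to the metal as already paid, which left only a short slide of H4 from carbon to nickel. Bromide, a weak influence on whatever lay opposite it, looked like a comfortable partner for the incoming hydride, and the phosphine opposite C3 seemed to loosen the Ni2-C3 bond a little, which favoured the change from alkyl to side-on alkene. The forecaster counted the bulky triisopropylphosphine as some crowding and no real block, as the aryl group on C4 could turn away. That aryl group made C4 benzylic, and the forecaster relied on it to stabilise the developing alkene and to carry partial positive charge as the hydride left, with the ring chlorine and the urea as spectators. It judged that nickel's compact size and electron-poor centre pointed to a low barrier. It reasoned that the agostic contact, already short, made for a fairly product-like saddle point, with Ni2-H4 just beyond a finished hydride bond.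

Where does H4 sit before it moves? C4-H4 is 1.24 Å in the first minimum, and Ni2-C4 is 2.10 Å in the first minimum. How far has it travelled at the saddle point? At the saddle point Ni2-H4 measures 1.44 Å; it is 1.59 Å in the first minimum and 1.43 Å in the second minimum. For Ni2-H4 at the transition state the forecast stood at 1.46 Å, 0.02 Å too long. What do the other bonds do while H4 moves? Ni2-C3 is 1.89 Å in the first minimum and 2.00 Å in the transition state, and at the transition state C3-C4 measures 1.40 Å; it is 1.47 Å in the first minimum and 1.36 Å in the second minimum. In the first minimum Ni2-P1 is 2.25 Å, at the saddle point 2.19 Å, in the second minimum 2.15 Å, and Ni2-Br5 moves from 2.30 Å in the first minimum to 2.35 Å at the saddle point and to 2.38 Å in the second minimum. The angle C3-Ni2-Br5 moves from 96° in the first minimum to 93° in the transition state and to 92° in the second minimum. The saddle-point length of C4-H4 is left out, as the method fixes it less well.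

How much does the step cost? OrbMol v2 imitates ωB97M-V/def2-TZVPD; a small network trained at that level on similar steps corrected the electronic energies. All three points were computed with paired spins, as a singlet. Barriers are counted from the starting minimum, as gas-phase electronic energy. The path passes through a saddle point 1.9 kcal/mol above the start. One initial conformer stands behind the barrier. The guess for the barrier, 7.0 kcal/mol, came out 5.1 kcal/mol too high. How do start and end compare? The end minus the start is -0.2 kcal/mol, too little to call one the lower. How far can these energies be trusted? In one direction, forward or back, the barrier lies near the error of the method. Zero-point energy is not part of the electronic energies, while a hydrogen moves in this step. The earlier and later steps of the cycle were left out.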